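Put yourself in the seat of someone who has only the drawings. The forecaster thought at once of a methyl group walking across a three-carbon unit. You can read the bookkeeping off the structures yourself. The reactant is `[H]/N=[C:5](\[C:7](N)=[C:1](/C)O)[CH3:8]`, and the product is `C[C:1](O)([C:7](N)=[C:5]=N)[CH3:8]`. The methyl carbon C8 sits on the imine carbon C5. C5 is joined to C7, which carries the amino group, and C7 is joined to C1, which carries the hydroxyl group and a methyl group of its own. In the step C8-C5 breaks and C8-C1 forms. C1 ends up with four single bonds, and C5 ends up with a double bond on either side.

What did the forecaster make of that? It reasoned that the migrating carbon would have to keep partial bonding to both ends at once, through a bridged arrangement. The forecaster judged such a shift to be intrinsically difficult. It thought that the amino and hydroxyl groups would push electron density into the three-carbon unit, and that the imine nitrogen would pull it. That push and pull, the forecaster argued, should ease the shift somewhat, but it expected the barrier to stay high all the same.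

And the position of the saddle point? The forecaster reasoned that the reactant would profit from conjugation running through enol, enamine and imine, and that the product would give this up. It therefore expected the step to cost energy. From that the forecaster inferred that the transition state would lie toward the product side. The new bond to C1 should then be the shorter of the two partial bonds, it thought, with the methyl group bridging two carbons that it pictured as close neighbours.

Now to the calculation, starting with the geometry. The reacting atoms C8, C5, C7 and C1 form a ring of four atoms at the transition state, and the path has a single stage. How long is the new contact there? The optimised saddle point has C8-C1 measuring 2.24 Å at the transition state, and the forecast of 2.05 Å for C8-C1 came out 0.19 Å too short. Look next at the bond that the methyl group is leaving. It begins with C8-C5 measuring 1.51 Å at the reactant end of the path, and at the top of the path you find C8-C5 measuring 2.09 Å at the transition state. The forecast of 2.12 Å for C8-C5 came out 0.03 Å too long, which counts as a hit.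

How high is the climb? A word on conventions before the number: unless something else is named, an energy here is an electronic energy at M06-2X/def2-TZVP on geometries from B3LYP-D3(BJ)/def2-SVP in the gas phase, and a barrier is counted from the minimum at the reactant end of the path. The path leads over a barrier in electronic energy above the minimum at the reactant end of the path at M06-2X/def2-TZVP//B3LYP-D3(BJ)/def2-SVP in the gas phase that comes to 93.4 kcal/mol. On that height, the blind forecast of 58.0 kcal/mol for the barrier in electronic energy above the minimum at the reactant end of the path at M06-2X/def2-TZVP//B3LYP-D3(BJ)/def2-SVP in the gas phase came out 35.4 kcal/mol too low.

One question is left for you: how far have the two bonds come at the saddle point? For that you need to know that bond orders are Wiberg bond orders in the IAO basis and charges are IAO charges, at B3LYP-D3(BJ)/def2-SVP. Counted in this way, C8-C1 stands at 37% of its change in bond order at the transition state, and C8-C5 stands at 56% of its change in bond order. For the pair as a whole, the two forming and breaking bonds have made 47% of their change in bond order on average. As to where that places the saddle point along the path, the blind forecast that the transition state would be late does not hold: the saddle point is central.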